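`Cc1ccc(/N=N\c2ccc(F)[c:6]([C:5](=[O:4])[NH:3][c:1]3[cH:7]nc4c(c(OC)n[nH]4)c3)c2F)cc1`

The moving part is C5-N3, the bond joining the amide carbonyl to its nitrogen in this molecule: `Cc1ccc(/N=N\c2ccc(F)[c:6]([C:5](=[O:4])[NH:3][c:1]3[cH:7]nc4c(c(OC)n[nH]4)c3)c2F)cc1`. What happens here is a turn about the bond from carbon to nitrogen in an N-aryl amide. On the nitrogen side, N3 carries H3 and C1, a carbon of a fused bicyclic ring system with a methoxy group on its far ring. On the carbonyl side, C5 carries O4 and C6, a benzene ring with a fluorine on each side of C6 and an azo link to a methyl-bearing benzene ring. OrbMol v2 (a neural network potential) supplied the coordinates and energies.

The forecaster read the drawing as an amide in its usual arrangement, with H3 opposite O4 and the aryl groups far apart, and took the rotation as a move towards the crowded form where they face each other. The main cost, in that reading, was the lost donation from the lone pair on N3 into the carbonyl. The forecaster saw two pulls working against each other: the fused aryl group on N3 competed for that lone pair and pointed to a lower barrier than an alkyl amide has, while the acyl ring, held out of the carbonyl plane by its ortho fluorines, gave C5 little donation, withdrew electrons and pushed the barrier up a little. N3 was pictured as pyramidalising on the way over, with its lone pair roughly in the carbonyl plane, and the route was thought to place H3 and the aryl group to limit repulsion with O4 and contact with the fluorines. The twisted acyl ring was judged to add little steric penalty, perhaps a small fluorine term. With nothing around the gas-phase molecule to support its polar ground state, the forecaster settled on a moderate barrier and a stretch of the axis to a near single-bond length.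

What follows is the calculation, energies first and shape after. Values are gas-phase electronic energy, measured from the starting form. The rotation makes a climb of 15.3 kcal/mol to the saddle point. The barrier rests on a single initial conformer. On the barrier the forecaster offered 17.0 kcal/mol, which is 1.7 kcal/mol too high. End minus start is 0.2 kcal/mol, too little to call one the lower. The potential stands in for ωB97M-V with def2-TZVPD.

Now the shape. At the start C5-N3 is 1.36 Å, at the saddle point 1.44 Å, at the end 1.36 Å. For the axis at the transition state the guess, 1.44 Å, equals what was computed. C5-O4 passes from 1.21 Å through 1.20 Å at the saddle point to 1.21 Å. C1 and H3 trade places: C1 is on the side of O4 at the start, H3 at the end. The dihedral angle O4-C5-N3-H3 passes from about -175° at the start to 75° at the saddle and to about 0° at the end. At the transition state the dihedral angle O4-C5-N3-C1 comes to -60°; it is about -10° at the start and about 175° at the end. At the saddle point C1 and H3 straddle the carbonyl plane and lean toward O4. The total of the bond angles around N3 moves from 358° through about 345° in the transition structure to 360°.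

Look next at the ring bonds on either side of the amide. The twist about C1-N3 (zero when flat) goes from about 40° at the start to about 10° in the transition structure and to about 70° at the end. A turn about C1-N3 comes with the motion, and C5-C6 turns as well on the way. Only one of the two ways over the top was calculated.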